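I start at the reactant end, with every bond still as drawn. The molecule is `C/[NH+:2]=[C-:6]/[CH2:9][C:5](=O)O`. I read the chain. A methyl group sits on N2. N2 carries a hydrogen and a formal positive charge, and it is drawn with a double bond to C6. C6 carries the formal negative charge. C6 is joined to the methylene carbon C9. C9 is joined to C5, the carbon of the carboxylic acid group.

Now the other end. The product is `C[NH:2][C:6]([C:5](=O)O)=[CH2:9]`. Here C5 is attached to C6, and C9 is a terminal methylene. The acid group has moved from one carbon to its neighbour. I list what that takes. C5-C6 forms. C5-C9 breaks. N2-C6 drops to a single bond. C6-C9 rises to a double bond. The formal charges on N2 and C6 are gone in the drawn product.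

The reacting atoms are C5, C6 and C9. At the transition state they form a ring of three atoms. I fix that in my mind: C5 bridging the two carbons it travels between.

My questions are these. Where on the path does the transition state lie? Do the making and the breaking at C5 go side by side, or one after the other? How high is the barrier?

I need conventions before any number. For energies, barriers are counted from the minimum at the reactant end of the path; unless something else is named they are given in electronic energy, in the gas phase, at B3LYP-D3(BJ)/def2-SVP. For bonds, by bond order is meant the Wiberg bond order in the IAO basis.

I walk along the path now. At my opening stop I look at C5 and its two carbon partners, the one it holds and the one it reaches for. The calculation finds that at 26% of the stretch of the path in which the bonds change the electronic energy at B3LYP-D3(BJ)/def2-SVP in the gas phase is 23.7 kcal/mol above the minimum at the reactant end of the path, with C5-C6 at 1.89 Å (bond order 0.29), C5-C9 at 1.58 Å (0.82).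

I commit to that picture and move on to the top. Where is it? In the computed path, the transition state comes at 47% of the stretch of the path in which the bonds change. There I look at the three-atom ring again, at both distances from C5. I find that at 47% of the stretch of the path in which the bonds change the electronic energy at B3LYP-D3(BJ)/def2-SVP in the gas phase is 29.0 kcal/mol above the minimum at the reactant end of the path, with C5-C6 at 1.69 Å (bond order 0.61), C5-C9 at 1.69 Å (0.63).

That stop carries the height. The climb comes out as a 29.0 kcal/mol barrier in electronic energy above the minimum at the reactant end of the path at B3LYP-D3(BJ)/def2-SVP in the gas phase. A single-point energy on the same geometries yields a 31.7 kcal/mol barrier in electronic energy above the minimum at the reactant end of the path at ωB97M-V/def2-TZVP//B3LYP-D3(BJ)/def2-SVP in the gas phase.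

Now the sequence question. I have two bonds at C5 to rank, and the ranking is for the bond orders to decide. As for the sequence, along the path C5-C6 changes before C5-C9.

One stop is left, near the product end. What I look at there is whether C5 still feels C9 at all, and what its link to C6 has become. I also want the energy relative to where I began. At that end of the walk, at 97% of the stretch of the path in which the bonds change the electronic energy at B3LYP-D3(BJ)/def2-SVP in the gas phase is 2.0 kcal/mol below the minimum at the reactant end of the path, with C5-C6 at 1.50 Å (bond order 0.95), C5-C9 at 2.13 Å (0.11).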